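`CC(C)(C)Oc1ccc[c:2](-[c:1]2[n:5][o:4][c:8](=O)[o:3]2)c1`

As drawn, a benzene ring and a dioxazolone are joined through C2-C1, and a tert-butoxy group stands on the benzene ring: `CC(C)(C)Oc1ccc[c:2](-[c:1]2[n:5][o:4][c:8](=O)[o:3]2)c1>>CC(C)(C)Oc1ccc[c:2]([N:5]=[C:1]=[O:3])c1.O=[C:8]=[O:4]`. As drawn, from left to right, this step is a loss of carbon dioxide from a dioxazolone to an isocyanate (the Lossen type). The reactant, `CC(C)(C)Oc1ccc[c:2](-[c:1]2[n:5][o:4][c:8](=O)[o:3]2)c1`, has two substituents on its benzene ring. The aromatic carbon C2 carries the heterocycle through C1, and the tert-butoxy group stands meta to C2, with one unsubstituted ring carbon between the two positions. The dioxazolone is a five-membered ring. Its atoms run from C1 to N5, O4, C8 and O3, and then back to C1. The reacting carbon C1 thus has three neighbours: the aromatic carbon C2, the ring nitrogen N5 and the ring oxygen O3. N5 is bonded to the ring oxygen O4, and C8 stands between O4 and O3 and also carries a carbonyl oxygen outside the ring. None of the six labelled atoms bears a hydrogen, and the tert-butoxy oxygen and its three methyl groups are attached at a ring position away from the heterocycle. Three single bonds of the reactant break: C2-C1, N5-O4 and C8-O3. One new bond forms, C2-N5, and this places the isocyanate group of `CC(C)(C)Oc1ccc[c:2]([N:5]=[C:1]=[O:3])c1` on the aromatic carbon that held the heterocycle. C1-O3 rises to a double bond within that group, so C1 now bears N5 and O3 alone. O4-C8 rises to a double bond in the departing carbon dioxide, `O=[C:8]=[O:4]`, where C8 bears O4 and the former carbonyl oxygen. Both barriers are electronic energies in the gas phase, counted from the reactant at its lowest located minimum, on geometries from B3LYP-D3(BJ)/def2-SVP. From B3LYP-D3(BJ)/def2-SVP to B3LYP-D3(BJ)/def2-TZVP this step's barrier goes from 41.9 kcal/mol to 37.5 kcal/mol: by -4.4 kcal/mol. In its class, 132 steps computed alike, the same change comes to -3.9 kcal/mol in the median and to between -4.5 kcal/mol and -3.1 kcal/mol in eight of ten: this step lies inside that span. In eight of ten or more of these steps the class's median, added to the barrier at B3LYP-D3(BJ)/def2-SVP, gave the barrier at B3LYP-D3(BJ)/def2-TZVP to within 0.8 kcal/mol: on a next step of the class computed alike allow for that much. Tried on this step: 38.0 kcal/mol expected, 37.5 kcal/mol found at B3LYP-D3(BJ)/def2-TZVP: off by 0.5 kcal/mol, inside the allowance. With the geometries unchanged, a better level, ωB97M-V/def2-TZVP, gives this step a barrier of 44.9 kcal/mol.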